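How far along its path does the saddle point of this step lie, and does the step go with others of its class?

Start with the drawing and with what stands on the reacting atoms: `COC(=O)[c:9]1c(=O)o[cH:5][cH:3][cH:2]1.CO[CH:4]=[CH2:6]>>COC(=O)[C@@:9]12C(=O)O[C@@H:5]([CH:3]=[CH:2]1)[C@H:4](OC)[CH2:6]2`. On the left, the ring molecule carries a methyl ester group on C9. The ring neighbours of C9 are the lactone carbonyl carbon and C2. C5 carries one hydrogen, and its neighbours are the ring oxygen and C3. C2 and C3 each carry one hydrogen. The ring has six members: C9, the carbonyl carbon, the ring oxygen, C5, C3 and C2. In the alkene, C4 carries a methoxy group and one hydrogen, and C6 is a methylene end.

The step drawn here, read from left to right, is a Diels-Alder reaction of a 2-pyrone with an alkene.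

Now read the step across the arrow. The reacting atoms of the ring molecule are C9 and C5, the two ends of the diene that runs through C2 and C3. Those of the alkene are C4 and C6. Two bonds form. The new bond C9-C6 joins the carbon with the ester group to the methylene end. The new bond C5-C4 joins the carbon beside the ring oxygen to the carbon with the methoxy group. The drawing has no bond that breaks. C9-C2 drops to a single bond, and so does C3-C5. C6-C4 also drops to a single bond. C2-C3 rises to a double bond.

Look at the product atom by atom. C9 now has four carbon neighbours: the ester carbon, the lactone carbonyl carbon, C2 and C6. C5 holds its hydrogen, the ring oxygen, C3 and C4. C4 holds its hydrogen, the methoxy group, C5 and C6. C6 is a methylene group between C4 and C9. Three bridges of two atoms each now join C9 and C5: the carbonyl carbon with the ring oxygen, C2 with C3, and C6 with C4. The ester group and the methoxy group stand unchanged on their carbons.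

Where, between the two partners and this bridged product, does the saddle point stand?

Counted from the complex of the two partners, the energies are electronic, at B3LYP-D3(BJ)/def2-SVP in the gas phase; how far a bond has come is measured by the share made of its change in Wiberg bond order from end to end of the path.

27.5 kcal/mol up to the saddle point, -11.8 kcal/mol from end to end of the path.

The saddle point in numbers: C9-C6 2.16 Å (bond order 0.42) and C5-C4 2.11 Å (bond order 0.43).

45%: so far, on the mean, the two forming bonds have come at the saddle point; over 181 steps of the class, computed alike, the median is 40%, and the middle eight tenths run from 37% to 43%: this step lies over the upper end of that span.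

These steps split at their median reaction energy, -14.4 kcal/mol: the more downhill half has its saddle points at a median of 40%, the other half at 41%: within a point of each other: in this class the two halves do not part; this step is of the less downhill half.

Its class beside two others computed alike, in the order of their median reaction energies; each gives that median and the median of how far the bonds have come at the saddle points: a 1,3-dipolar cycloaddition of a nitrile oxide to a thiocarbonyl group, 72 steps: -35.0 kcal/mol, 23%; this step's class, 181 steps: -14.4 kcal/mol, 40%; a loss of dinitrogen from a 2,5-disubstituted tetrazole to a nitrile imine, 328 steps: +20.2 kcal/mol, 68%.

Eight of ten or more of the steps of this step's class keep within 3 points of its median; allow for as much on a next step of the class. With the geometries unchanged, a better level, ωB97M-V/def2-TZVP, gives this step a reaction energy of -19.2 kcal/mol. At ωB97M-V/def2-TZVP the median reaction energy for this step's class would be about -21 kcal/mol in place of -14.4 kcal/mol. At ωB97M-V/def2-TZVP the median reaction energy for the 1,3-dipolar cycloaddition of a nitrile oxide to a thiocarbonyl group would be about -45 kcal/mol in place of -35.0 kcal/mol.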